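Let's put the step on the board: `O=C[C:4]1=[CH:8][CH:5]=[CH:3][CH2:10][S:9](=O)(=O)[CH2:7]1>>O=C[C:4](/[CH:8]=[CH:5]\[CH:3]=[CH2:10])=[CH2:7].O=[S:9]=O`.

On the left we have a seven-membered ring with a sulfonyl group at S9. S9 has a methylene carbon on each side, C7 and C10. Next to C7 stands C4, which carries the formyl group; next to C10 stands C3, which carries a hydrogen. So the two carbons on sulfur have different neighbours. On the right the ring is gone: sulfur dioxide has left, and an open chain of six carbons runs from C10 to C7, with the formyl group still on C4.

Reading across, C10-S9 and C7-S9 break. C10-C3, C5-C8 and C4-C7 each rise to a double bond, while C3-C5 and C8-C4 each drop to a single bond. As drawn, from left to right, this step is a cheletropic loss of sulfur dioxide from a 2,7-dihydrothiepine 1,1-dioxide to a hexa-1,3,5-triene whose middle double bond is cis along the chain.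

We keep one set of geometries: the saddle point and the minima on both sides are optimised at B3LYP-D3(BJ)/def2-SVP, and every other level is a single point on them. How high is the barrier at that level? What do the single points give? And how large is each shift?

For the energies, unless something else is named, an energy here is an electronic energy at B3LYP-D3(BJ)/def2-SVP in the gas phase, and a barrier is counted from the reactant at its lowest located minimum. The calculation finds a barrier of 21.7 kcal/mol in electronic energy above the reactant at its lowest located minimum at B3LYP-D3(BJ)/def2-SVP in the gas phase. Now the single points, taking the one that keeps the dispersion term in its name. This step then has a barrier of 24.0 kcal/mol in electronic energy above the reactant at its lowest located minimum at B3LYP-D3(BJ)/6-31G(d)//B3LYP-D3(BJ)/def2-SVP in the gas phase. The remaining single point brings a barrier of 22.2 kcal/mol in electronic energy above the reactant at its lowest located minimum at B3LYP/6-31G(d)//B3LYP-D3(BJ)/def2-SVP in the gas phase.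

Now the other end of the path, with sulfur dioxide and the triene each relaxed on its own. At the geometry's own level we write down a 15.5 kcal/mol reaction energy in electronic energy between the separate, relaxed molecules of the two sides at B3LYP-D3(BJ)/def2-SVP in the gas phase. Our next entry on the board is an 18.4 kcal/mol reaction energy in electronic energy between the separate, relaxed molecules of the two sides at B3LYP-D3(BJ)/6-31G(d)//B3LYP-D3(BJ)/def2-SVP in the gas phase. Beside it goes a 9.3 kcal/mol reaction energy in electronic energy between the separate, relaxed molecules of the two sides at B3LYP/6-31G(d)//B3LYP-D3(BJ)/def2-SVP in the gas phase.

We return to the barrier and take the shifts in the same order of levels. Going from B3LYP-D3(BJ)/def2-SVP to B3LYP-D3(BJ)/6-31G(d)//B3LYP-D3(BJ)/def2-SVP, in electronic energy in the gas phase, raises the barrier, counted from the reactant at its lowest located minimum, by 2.3 kcal/mol. For the remaining single point, going from B3LYP-D3(BJ)/def2-SVP to B3LYP/6-31G(d)//B3LYP-D3(BJ)/def2-SVP, in electronic energy in the gas phase, moves the barrier, counted from the reactant at its lowest located minimum, by 0.5 kcal/mol, which counts as about the same. Outside that comparison, ωB97M-V/def2-TZVP, which benchmarks usually find more accurate, gives this step a barrier of 38.0 kcal/mol and a reaction energy of +22.5 kcal/mol on the same geometries.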